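The question is which bonds this step makes and unmakes, between which atoms, and what stands at those atoms.

In the alkene `COC(=O)[C:7](F)=[CH2:4]`, C7 bears a fluorine atom and the methyl ester group and is double-bonded to C4, a methylene end. In its partner `[CH:6]#[N+:8][O-:2]`, C6 carries one hydrogen and is triple-bonded to N8; N8 has a formal positive charge and is bonded to O2, which has a formal negative charge. The right-hand side is the single molecule `COC(=O)[C@:7]1(F)[O:2][N:8]=[CH:6][CH2:4]1`.

As drawn, from left to right, this step is a 1,3-dipolar cycloaddition of a nitrile oxide to an alkene.

The product holds a ring of five atoms, running O2, N8, C6, C4, C7. C6-C4 is one new bond; it joins the hydrogen-bearing carbon of the nitrile oxide to the methylene end of the alkene. O2-C7 is the other new bond; it joins the oxygen to the carbon that bears the fluorine atom and the ester group. No pair of atoms loses its bond entirely in the drawing. C4-C7 drops to a single bond. C6-N8, triple on the left, is drawn double on the right. The product is drawn with no formal charges. C7 has four different neighbours in the product and is drawn with one defined configuration.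

The geometries come from B3LYP-D3(BJ)/def2-SVP and stay the same at both levels; the comparison is of electronic energies in the gas phase; a reaction energy is the difference between the separate, relaxed molecules of the two sides.

The reaction energy of this step is -42.4 kcal/mol at B3LYP/def2-SVP, -46.6 kcal/mol at B3LYP-D3(BJ)/def2-SVP: a shift of -4.2 kcal/mol.

Within the class, over 1,539 counted steps, the median shift is -7.3 kcal/mol, with eight of ten between -8.8 kcal/mol and -5.9 kcal/mol; this step, one of those counted, lies over that span.

Given a further step of the class, take 7.3 kcal/mol off its reaction energy at B3LYP/def2-SVP to estimate the one at B3LYP-D3(BJ)/def2-SVP, with a margin of 1.5 kcal/mol (how far that span reaches from its median); the margin is on the shift between the two levels alone, not on how accurate either level is.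

Worked on this step, -42.4 kcal/mol less 7.3 kcal/mol makes -49.7 kcal/mol, where B3LYP-D3(BJ)/def2-SVP gives -46.6 kcal/mol, 3.1 kcal/mol away, outside the margin. This step's reaction energy is better taken from ωB97M-V/def2-TZVP, which on the same geometries gives -54.1 kcal/mol.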